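Which bonds have to be made and broken when you read `Clc1ccccc1[C:3]1=[CH:10][CH2:8][CH:1]=[CH:7][CH2:9]1>>Clc1ccccc1-[c:3]1[cH:10][cH:8][cH:1][cH:7][cH:9]1.[H][H]` from left to right? The step drawn here, read from left to right, is a loss of dihydrogen from a cyclohexa-1,4-diene to an arene. You need one new bond, H8-H9, and two lost ones, H8-C8 and C9-H9. Where do those hydrogens sit? Look at the left side. It is a six-membered carbon ring with a chlorophenyl group on it. That group is attached at C3, and its chlorine stands on the carbon next to the one attached to C3. H8 stands on C8, which carries a second hydrogen as well; its ring neighbours are C10 and C1. H9 stands on C9, which also carries a second hydrogen; its ring neighbours are C3 and C7. You see C8 and C9 facing each other across the ring, with no bond between them. And the double bonds? C10-C3 and C7-C1 are drawn double on the left, while C8-C10, C8-C1, C3-C9 and C9-C7 are drawn single. What stands on the right? There are two molecules. One is dihydrogen, made of H8 and H9. The other has a benzene ring with C3, C10, C8, C1, C7 and C9 as its atoms, joined at C3 by a single bond to the chlorophenyl ring. Reaction energies are differences between the separate, relaxed molecules of the two sides; electronic energies in the gas phase are used throughout; the geometries come from B3LYP-D3(BJ)/def2-SVP and stay the same at both levels. For this step the calculation gives a reaction energy of -1.3 kcal/mol at B3LYP-D3(BJ)/def2-SVP and of 1.5 kcal/mol at ωB97M-V/def2-TZVP, a shift of +2.8 kcal/mol; the two levels give the reaction energy opposite signs. In this class, with 117 steps counted, the median shift is +2.7 kcal/mol, with eight of ten between +2.3 kcal/mol and +3.5 kcal/mol; among those counted, this step lies inside that span. As to a further step of the class, the estimate of the reaction energy at ωB97M-V/def2-TZVP is the value at B3LYP-D3(BJ)/def2-SVP plus 2.7 kcal/mol, give or take 0.8 kcal/mol, that span's farthest reach from its median; such a margin covers the move from one level to the other and says nothing of the error left at the second. For this step the rule yields -1.3 kcal/mol plus 2.7 kcal/mol, that is 1.4 kcal/mol; at ωB97M-V/def2-TZVP the calculation gives 1.5 kcal/mol; 0.1 kcal/mol apart, inside the margin.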